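`CC(C)(C)/[CH:7]=[CH:9]\[O:6][CH2:3]/[CH:1]=[CH:8]/C`

The bonds change within a ring of six atoms, C7, C9, O6, C3, C1 and C8, which the saddle point holds in a boat shape. In the reactant `CC(C)(C)/[CH:7]=[CH:9]\[O:6][CH2:3]/[CH:1]=[CH:8]/C` these atoms make an open chain. C7 bears the tert-butyl group and is doubly bonded to C9. C9 is attached to O6, and O6 to the methylene carbon C3. C3 is attached to C1, and C1 is doubly bonded to C8, which bears a methyl group. The product `CC(C)(C)[C@H:7]([C@@H:8](C)[CH:1]=[CH2:3])[CH:9]=[O:6]` shows what has to happen. C7-C8 forms between the two ends of the chain. O6-C3 breaks in the middle of it. C9-O6 rises to a double bond and gives the aldehyde group. C3-C1 rises to a double bond and gives the vinyl group. C7-C9 drops to a single bond. C1-C8 drops to a single bond. One bond forms, one breaks, and four change their order in the same step.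

How high is the saddle point above the reactant? And does one set of geometries give one number, or does the answer depend on the method that evaluates the energy? A convention is needed before any value is quoted: what follows is electronic energy at ωB97M-V/def2-TZVP on geometries from B3LYP-D3(BJ)/def2-SVP in the gas phase wherever nothing else is named, with each barrier counted from the reactant at its lowest located minimum. On these terms the rearrangement has a barrier in electronic energy above the reactant at its lowest located minimum at ωB97M-V/def2-TZVP//B3LYP-D3(BJ)/def2-SVP in the gas phase that comes to 38.5 kcal/mol.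

The same structures can be evaluated by other methods. For this step, keeping the structures of the saddle point and of the minima on both sides as B3LYP-D3(BJ)/def2-SVP gave them, the barrier in electronic energy above the reactant at its lowest located minimum in the gas phase is 31.1 kcal/mol at B3LYP-D3(BJ)/def2-SVP, 29.8 kcal/mol at B3LYP-D3(BJ)/def2-TZVP, 35.4 kcal/mol at PBE0-D3(BJ)/def2-SVP, 38.8 kcal/mol at ωB97X-D/def2-SVP and 38.5 kcal/mol at ωB97M-V/def2-TZVP. Each value can also be referred to the method that supplied the geometries. With the basis set changed, set against B3LYP-D3(BJ)/def2-SVP, B3LYP-D3(BJ)/def2-TZVP//B3LYP-D3(BJ)/def2-SVP lowers the barrier, counted from the reactant at its lowest located minimum, by 1.3 kcal/mol, both in electronic energy in the gas phase. With another functional, set against B3LYP-D3(BJ)/def2-SVP, PBE0-D3(BJ)/def2-SVP//B3LYP-D3(BJ)/def2-SVP raises the barrier, counted from the reactant at its lowest located minimum, by 4.3 kcal/mol, both in electronic energy in the gas phase. With a third functional, set against B3LYP-D3(BJ)/def2-SVP, ωB97X-D/def2-SVP//B3LYP-D3(BJ)/def2-SVP raises the barrier, counted from the reactant at its lowest located minimum, by 7.7 kcal/mol, both in electronic energy in the gas phase.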